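The starting material is `C/N=C(/C)C(O)(O)O`, with labels `C/[N:4]=[C:7](/C)[C:5](O)(O)[OH:3]`. It is an imine whose carbon, C7, carries a methyl group and a neighbouring carbon, C5, that holds three hydroxyl groups. The nitrogen N4 bears a methyl group of its own. The product, `C[N:4]1[C@@:7](C)([OH:3])[C:5]1(O)O`, is a three-membered ring made of N4, C5 and C7. To get there, one hydroxyl oxygen, O3, has to move across: C5-O3 breaks and C7-O3 forms. The ring then needs its third side, so C5-N4 forms, and C7-N4 drops to a single bond. C5 keeps its two other hydroxyl groups, and C7 ends up with the methyl group and O3. At the saddle point the reacting atoms N4, C7, C5 and O3 form a ring of four atoms.

How high is the climb for a shuffle like this? What do related rearrangements cost?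

What makes these reactions one class: C5-N4 and C7-O3 form, C5-O3 breaks, and C7-N4 changes its bond order; one reactant molecule; the RGD1 data set, computed anew at B3LYP-D3(BJ)/def2-SVP. Nothing else is shared by rule. The numbers of the class are counted over 47 of the reactions of this class from the RGD1 data set that we have computed anew, each with a path of our own that joins its two ends.

A word on the energies is due at this point: what follows is electronic energy at ωB97M-V/def2-TZVP on geometries from B3LYP-D3(BJ)/def2-SVP in the gas phase wherever nothing else is named, with each barrier counted from the minimum at the reactant end of the path. How good is such a card at telling the barrier of one of its own? The test over the set ends in a mean absolute error of 12.3 kcal/mol for the card's own estimate of the barrier in electronic energy (the median of the other members), each member left out in turn. That figure is the yardstick to keep in mind while reading what comes next.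

The anchor itself is a median barrier of the class of 63.2 kcal/mol in electronic energy above the minimum at the reactant end of the path. It is a median over the set and says nothing yet about our imine in particular.

Now the case in hand. Held against the later result, the class card's estimate of 62.8 kcal/mol for the barrier in electronic energy above the minimum at the reactant end of the path at ωB97M-V/def2-TZVP//B3LYP-D3(BJ)/def2-SVP in the gas phase, made without this reaction, came out 2.9 kcal/mol too low. For this reaction itself the calculation finds a barrier of 65.7 kcal/mol in electronic energy above the minimum at the reactant end of the path at ωB97M-V/def2-TZVP//B3LYP-D3(BJ)/def2-SVP in the gas phase. What does the product end look like in energy? The aziridine triol comes out with a reaction energy of 13.8 kcal/mol in electronic energy between the minima at the two ends of the path at ωB97M-V/def2-TZVP//B3LYP-D3(BJ)/def2-SVP in the gas phase.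

The lengths at the saddle point are the remaining question, bond by bond. Over the set, the closing ring bond spans from a 10th-percentile C5-N4 length of 1.50 Å at the transition states of the class to a 90th-percentile C5-N4 length of 2.41 Å. The arriving oxygen spans from a 10th-percentile C7-O3 length of 1.59 Å to a 90th-percentile C7-O3 length of 2.02 Å. The departing bond has a median C5-O3 length of 2.18 Å.

How do the card's length estimates do for our molecule? For the ring closure, the class card's estimate of 2.18 Å for C5-N4 at the transition state, made without this reaction, came out 0.26 Å too short. For the oxygen's new attachment, the class card's estimate of 1.72 Å for C7-O3 at the transition state, made without this reaction, came out 0.06 Å too long. For its old one, the class card's estimate of 2.17 Å for C5-O3 at the transition state, made without this reaction, came out 0.02 Å too short. The optimised saddle point of this reaction has lengths of 2.44 Å for C5-N4 and 1.66 Å for C7-O3 and 2.19 Å for C5-O3 at the transition state.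

Which of the three changes has come furthest there? To speak of that, one convention is needed: by bond order is meant the Wiberg bond order in the IAO basis, at B3LYP-D3(BJ)/def2-SVP. Between the oxygen's two bonds, at the transition state, C5-O3 is further along than C7-O3. Between the two new bonds, at the transition state, C7-O3 is further along than C5-N4. As for where the saddle point lies along the path, this is a central transition state.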